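`CCOC(=O)[C:5]1=[C:4](c2ccccc2)[O:10][C:8](=[O:7])[C:9]1=[O:2]>>CCOC(=O)[C:5]([C:4](c1ccccc1)=[O:10])=[C:9]=[O:2].[C-:8]#[O+:7]`

`F[C:5]1=[C:4](c2ccccc2)[O:10][C:8](=[O:7])[C:9]1=[O:2]>>[O+:7]#[C-:8].F[C:5]([C:4](c1ccccc1)=[O:10])=[C:9]=[O:2]`

The two reactions shown share their class: either one, taken from left to right as drawn, is a loss of carbon monoxide from a furan-2,3-dione to an alpha-oxoketene.

The single change between the two reactions is the group on C5: an ethoxycarbonyl group in the ethoxycarbonyl member, a fluorine atom in the fluoro member. The left-hand side of each reaction is one molecule with a five-membered ring of four carbon atoms and one oxygen atom. Its ring runs C5, C4, O10, C8, C9 and back to C5, with O7 on C8 and O2 on C9. The right-hand side of each reaction is two molecules: carbon monoxide, made up of C8 and O7, and an open-chain alpha-oxoketene that holds all the other atoms. The bond changes are the same in both members. O10-C8 breaks and C8-C9 breaks, so the ring opens and C8 leaves with O7. No two atoms that stand apart on the left-hand side are joined on the right-hand side. C8-O7 rises to a triple bond. O10-C4 rises to a double bond. C5-C4 drops to a single bond. C9-C5 rises to a double bond. The changed group is attached directly to C5 on both sides, and C5 is itself an atom whose bonds change. On each side the group stands next to C4 and C9. The two broken bonds lie further off, at C9 and beyond.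

Both reaction energies are defined alike: the difference between the separate, relaxed molecules of the two sides, with the left-hand side subtracted; structures are not part of the comparison: reactants and products are those optimised at B3LYP-D3(BJ)/def2-SVP for both levels; two reaction energies within 1.0 kcal/mol of each other are too close to call; otherwise the more negative one is named as the lower; the reaction energies compared are electronic ones, for the gas phase.

Taken at B3LYP-D3(BJ)/def2-SVP, the reaction energy is 22.0 kcal/mol in the ethoxycarbonyl member's case and 31.6 kcal/mol in the fluoro member's: the ethoxycarbonyl member is lower in reaction energy by 9.6 kcal/mol.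

At ωB97M-V/def2-TZVP the reaction energy of the ethoxycarbonyl member is 12.2 kcal/mol and that of the fluoro member 23.7 kcal/mol: a difference of 11.5 kcal/mol, and the ethoxycarbonyl member lies lower.

Subtracting the ethoxycarbonyl member's reaction energy from the fluoro member's gives the energy of a formal exchange: the fluoro member's reaction forwards, the ethoxycarbonyl member's backwards.

On going from B3LYP-D3(BJ)/def2-SVP to ωB97M-V/def2-TZVP the reaction energy of the ethoxycarbonyl member shifts by -9.8 kcal/mol, the one of the fluoro member by -7.9 kcal/mol; the difference was +9.6 kcal/mol and becomes +11.5 kcal/mol: a change of 1.9 kcal/mol.

Within the class (345 counted pairs from 238 reactions), 0.5 kcal/mol is the median size of a difference's change, 8.0 kcal/mol that of a reaction energy's shift; in eight pairs out of ten the change is 1.8 kcal/mol or less; ranking is possible at B3LYP-D3(BJ)/def2-SVP for 200 pairs: at ωB97M-V/def2-TZVP the ranking comes out the same in 177, opposite in none, too close to call in 23; this pair is part of that count.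

If a further pair from the class is to be judged, the difference at B3LYP-D3(BJ)/def2-SVP serves as the estimate at ωB97M-V/def2-TZVP, to within 1.8 kcal/mol eight times out of ten; the ranking is kept in 177 of 200 ranked pairs; the 0.5 kcal/mol of a difference compares with 8.0 kcal/mol for a reaction energy on its own: at least double; the 1.8 kcal/mol reflects how the differences scatter, not how accurate either level is.

This pair: a change of 1.9 kcal/mol in the difference, outside the 1.8 kcal/mol that covers eight pairs in ten; the ranking is the same both times: the ethoxycarbonyl member lies lower at B3LYP-D3(BJ)/def2-SVP and at ωB97M-V/def2-TZVP.

How often such an estimate holds was counted on some computed cases of the class; for further cases it may hold less often.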